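Let me start from the step as drawn: `Br[C:5]([CH:4]=[CH2:7])=[CH2:9].c1coc(C[CH:3]=[O:6])c1>>Br[C:5]1=[CH:4][CH2:7][O:6][C@H:3](Cc2ccco2)[CH2:9]1`. Two bonds have to form, C9-C3 and C7-O6. Nothing breaks outright. C3-O6 drops to a single bond. C9-C5 drops to a single bond, and C4-C7 does too. C5-C4 rises to a double bond. The bromine stays on C5, and the furan ring with its methylene link stays on C3. In the drawn product, C3, O6, C7, C4, C5 and C9 close a ring, so I count six ring atoms there.

As drawn, from left to right, this step is a hetero-Diels-Alder reaction of a diene with a heterodienophile.

At the saddle point, the reacting atoms form a ring of six atoms, and the shape is endo. The saddle point and the minima on both sides were optimised at B3LYP-D3(BJ)/def2-SVP. Every other level here is a single point on those structures. So I have three questions. How high is the barrier at the geometry's own level? What happens when I change the basis set alone? What happens when I then change the functional as well?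

From here on, unless the sentence names something else, read every energy as electronic energy at B3LYP-D3(BJ)/def2-SVP in the gas phase and every barrier as measured from the separated molecules. I begin with the geometry's own level, which has a 17.0 kcal/mol barrier at B3LYP-D3(BJ)/def2-SVP in the gas phase, in electronic energy, above the separated molecules. For the whole step, I write down a reaction energy of -29.8 kcal/mol at B3LYP-D3(BJ)/def2-SVP in the gas phase, in electronic energy, between the separate, relaxed molecules of the two sides.

Now the basis set. I keep the same functional and take the new single point. The calculation gives a 20.3 kcal/mol barrier at B3LYP-D3(BJ)/def2-TZVP//B3LYP-D3(BJ)/def2-SVP in the gas phase, in electronic energy, above the separated molecules. The step as a whole comes out at a reaction energy of -23.9 kcal/mol at B3LYP-D3(BJ)/def2-TZVP//B3LYP-D3(BJ)/def2-SVP in the gas phase, in electronic energy, between the separate, relaxed molecules of the two sides. Going from B3LYP-D3(BJ)/def2-SVP to B3LYP-D3(BJ)/def2-TZVP//B3LYP-D3(BJ)/def2-SVP, in electronic energy in the gas phase, raises the barrier, counted from the separated molecules, by 3.3 kcal/mol.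

Next I hold that basis set and swap the functional. The first candidate yields a 22.5 kcal/mol barrier at M06-2X/def2-TZVP//B3LYP-D3(BJ)/def2-SVP in the gas phase, in electronic energy, above the separated molecules. Beside it I note a reaction energy of -31.3 kcal/mol at M06-2X/def2-TZVP//B3LYP-D3(BJ)/def2-SVP in the gas phase, in electronic energy, between the separate, relaxed molecules of the two sides. Going from B3LYP-D3(BJ)/def2-SVP to M06-2X/def2-TZVP//B3LYP-D3(BJ)/def2-SVP, in electronic energy in the gas phase, raises the barrier, counted from the separated molecules, by 5.5 kcal/mol.

On to the second candidate, with its own dispersion term in the name. I get a 17.4 kcal/mol barrier at PBE0-D3(BJ)/def2-TZVP//B3LYP-D3(BJ)/def2-SVP in the gas phase, in electronic energy, above the separated molecules. The step itself stands at a reaction energy of -34.2 kcal/mol at PBE0-D3(BJ)/def2-TZVP//B3LYP-D3(BJ)/def2-SVP in the gas phase, in electronic energy, between the separate, relaxed molecules of the two sides. Going from B3LYP-D3(BJ)/def2-SVP to PBE0-D3(BJ)/def2-TZVP//B3LYP-D3(BJ)/def2-SVP, in electronic energy in the gas phase, moves the barrier, counted from the separated molecules, by 0.4 kcal/mol: the two values count as about the same.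

One level remains. Its single point delivers a 22.4 kcal/mol barrier at ωB97M-V/def2-TZVP//B3LYP-D3(BJ)/def2-SVP in the gas phase, in electronic energy, above the separated molecules. For the step, I record a reaction energy of -31.0 kcal/mol at ωB97M-V/def2-TZVP//B3LYP-D3(BJ)/def2-SVP in the gas phase, in electronic energy, between the separate, relaxed molecules of the two sides. Going from B3LYP-D3(BJ)/def2-SVP to ωB97M-V/def2-TZVP//B3LYP-D3(BJ)/def2-SVP, in electronic energy in the gas phase, raises the barrier, counted from the separated molecules, by 5.4 kcal/mol.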